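Let us put on the board what the forecaster could see, and what not. It had the drawn structures, the list of bonds that change, and nothing numerical from any calculation. The reactant is `O=[CH:3][NH:2][CH2:6]O`, and the whole step reads `O=[CH:3][NH:2][CH2:6]O>>O[CH3:6].O=[C:3]=[NH:2]`. In the reactant the formyl carbon C3 carries H3 and is bonded to N2, and N2 is bonded to the methylene carbon C6, which bears a hydroxyl group. On the product side we have two molecules, `[CH3:6]O` and `[NH:2]=[C:3]=O`. C6-H3 forms, C3-H3 breaks, C6-N2 breaks. The reacting atoms C3, N2, C6 and H3 make a ring of four atoms.

Now the forecaster's reasoning, briefly. The forecaster pictured a hydride-like shift of H3 from one carbon to the other, coupled to the cleavage of the sigma bond between C6 and N2. It reasoned that a four-membered arrangement would force the hydrogen to bridge the two carbons at an acute angle, and that the bond to nitrogen being given up should be a strong one. The forecaster thought the hydroxyl group on C6 would help somewhat with cation-like character at that carbon, and that the nitrogen lone pair would make H3 fairly hydridic. The forecaster concluded that these aids would not make up for the small ring when it came to the barrier. On position, the forecaster judged that the two sides would be near each other in energy, so it expected a transition state neither early nor late, and it called it central. The forecaster expected H3 to sit roughly between its two carbons, with both of its bonds stretched to intermediate lengths.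

Before we write any number on the board, we say where the numbers come from.

Bond orders (Wiberg, IAO basis) and IAO charges are ours, at B3LYP-D3(BJ)/def2-SVP on the geometries of the RGD1 data set. The saddle point and the energies are that set's own: electronic energies at B3LYP-D3/TZVP in the gas phase, each side as the set optimised it, each molecule on its own. The set assigned the saddle point to this reaction with a trained classifier, and it reports no path followed from it at a DFT level.

We begin with the geometry of the four-membered ring. The calculation gives lengths of 1.91 Å for C6-H3 and 1.16 Å for C3-H3 and 2.51 Å for C6-N2 at the transition state. For the hydrogen and its two carbons, C6-H3 at the transition state, 1.91 Å, is longer than C3-H3, 1.16 Å. Next we ask what the bond orders say about the same picture. The calculation gives C6-H3 with a bond order of 0.14 at the transition state and C3-H3 with a bond order of 0.75. For the two bonds that break, the bond order of C6-N2 at the transition state, 0.21, is smaller than that of C3-H3, 0.75. The bond between nitrogen and the formyl carbon is drawn single in the reactant and double in the product, and the calculation gives N2-C3 with a bond order of 1.51 at the transition state.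

How far has each bond come? On the carbon-nitrogen cleavage: C6-N2 has made 79% of its change in bond order. On the hydrogen: C3-H3 has made 16% of its change in bond order, and C6-H3 has made 14% of its change in bond order. Setting cleavage and hydrogen transfer side by side, at the transition state, C6-N2 is further along than C3-H3. Over the set, on average the three forming and breaking bonds stand at 36% of their change in bond order at the transition state. The charges at the two atoms of the cleaving bond come out as -0.61 e on N2 and 0.07 e on C6.

Now the energies. The calculation gives an 84.0 kcal/mol barrier above the reactant. For the balance between the two sides it gives a reaction energy that comes to 12.6 kcal/mol. At this level, the calculation puts the separate products further above the reactant than the forecast of two sides near in energy implied. For the back reaction it gives a reverse barrier of 71.4 kcal/mol above the separate products.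

We go through the items one at a time. On the height: the blind forecast of 58.0 kcal/mol for the barrier lies 26.0 kcal/mol under the calculated value. On the forming bond to hydrogen: the blind forecast of 1.45 Å for C6-H3 at the transition state is 0.46 Å shorter than the calculated value. On the breaking bond to hydrogen: the forecast of 1.35 Å for C3-H3 is 0.19 Å longer than the calculated value. On the character of the saddle point: the blind forecast that the transition state would be central does not hold: the saddle point is early.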